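In `CC(C)(C)C[S:6][O:5][CH2:2][C:8]#[C:9]C(F)(F)F>>CC(C)(C)C[S@@:6](=[O:5])[C:9](C(F)(F)F)=[C:8]=[CH2:2]` the bond C9-S6 has to be made and the bond C2-O5 has to be broken. The step drawn here, read from left to right, is a [2,3]-sigmatropic rearrangement of a propargylic sulfenate to an allenyl sulfoxide. The reactant is an open chain with no ring in it. Its sulfur, S6, carries two single bonds: one to a neopentyl group, a methylene carbon with a tert-butyl group on it, and one to O5. O5 is joined by a single bond to C2, a methylene carbon with two hydrogens. C2 is attached to C8, and C8 is joined to C9 by a triple bond. C9, the other alkyne carbon, carries the trifluoromethyl group, and C8 carries nothing beyond C2 and C9. Read along the chain, the reacting atoms run S6, O5, C2, C8, C9, with S6 at one end and C9 at the other. The new bond C9-S6 joins these two ends, and C2-O5 is lost in the same step. At the saddle point S6, O5, C2, C8 and C9 form a ring of five atoms. C8-C2 rises to a double bond, O5-S6 rises to a double bond, and C9-C8, a triple bond in the reactant, is drawn as a double bond in the product. In the product S6 bears O5, the neopentyl group and C9, and its configuration is drawn as defined. C9 bears S6 and the trifluoromethyl group, C8 stands between two double bonds, and C2 is a terminal methylene carbon. Counted from the reactant at its lowest located minimum: electronic energies, gas phase, geometries from B3LYP-D3(BJ)/def2-SVP throughout. Between B3LYP-D3(BJ)/def2-SVP and ωB97M-V/def2-TZVP this step's barrier moves by -3.3 kcal/mol: from 19.0 kcal/mol to 15.7 kcal/mol. That move has a median of +1.7 kcal/mol in its class (42 steps computed alike) and runs from +0.2 kcal/mol to +3.6 kcal/mol in eight of ten: this step lies under the lower end of that span. What to allow for on a next step of this class computed alike: 1.9 kcal/mol around the barrier at B3LYP-D3(BJ)/def2-SVP with the class's median added, as in eight of ten or more of these steps. On this step itself 19.0 kcal/mol with the median added gives 20.7 kcal/mol, 5.0 kcal/mol from the 15.7 kcal/mol at ωB97M-V/def2-TZVP: outside that allowance; taken as it is, the barrier at B3LYP-D3(BJ)/def2-SVP misses that at ωB97M-V/def2-TZVP by 3.3 kcal/mol; this step is one of the 42 steps counted.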